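Question: what does "the barrier" of this one step amount to, and on which choices does its number rest?

In `C/[CH:1]=[CH:7]/[CH2:6][B-:4](F)(F)[N+:9](CC#N)=[CH2:2]>>C[C@H:1]([CH2:2][N:9](CC#N)[B:4](F)F)[CH:7]=[CH2:6]`, C1 carries a methyl group and is double-bonded to C7, and C7 is joined to the methylene carbon C6, which sits on B4. B4 bears two fluorine atoms and a formal negative charge. Its neighbour N9 bears a cyanomethyl group and a formal positive charge, and N9 is double-bonded to the methylene carbon C2. Reading across the arrow, C1-C2 forms and C6-B4 breaks. C7-C6 rises to a double bond, while C1-C7 and N9-C2 each drop to a single bond. As drawn, from left to right, this step is a transfer of the allyl group from boron to the imine carbon within the adduct of an allylborane with an imine, over a ring of six, giving an aminoborane. C1, C7, C6, B4, N9 and C2 make up the ring of reacting atoms, and the saddle point holds them in a chair.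

How high is this saddle point? What number does each kind of energy assign to it? How far does that number move with the level and with a continuum solvent?

The level is ωB97M-V/def2-TZVP//B3LYP-D3(BJ)/def2-SVP in the gas phase, the energies are given in electronic energy and a barrier is counted from the reactant at its lowest located minimum, unless something else is named. The calculation places the step at a barrier of 6.2 kcal/mol at ωB97M-V/def2-TZVP//B3LYP-D3(BJ)/def2-SVP in the gas phase, in electronic energy, above the reactant at its lowest located minimum. With zero-point energy the step shows a barrier of 6.8 kcal/mol at ωB97M-V/def2-TZVP//B3LYP-D3(BJ)/def2-SVP in the gas phase, in electronic energy with zero-point energy, above the reactant at its lowest located minimum. Enthalpy brings a barrier of 6.0 kcal/mol at ωB97M-V/def2-TZVP//B3LYP-D3(BJ)/def2-SVP in the gas phase, in enthalpy, above the reactant at its lowest located minimum. Free energy in its harmonic form comes to a barrier of 8.4 kcal/mol at ωB97M-V/def2-TZVP//B3LYP-D3(BJ)/def2-SVP in the gas phase, in free energy (harmonic, 1 atm), above the reactant at its lowest located minimum. The treatment of the low modes then enters, with a barrier of 8.0 kcal/mol at ωB97M-V/def2-TZVP//B3LYP-D3(BJ)/def2-SVP in the gas phase, in free energy (low modes after Grimme, 1 atm), above the reactant at its lowest located minimum.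

A standard state fixes the pressure or concentration at which every species is counted in a free energy, and for a dissolved species that reference is a concentration. With the other standard state, the harmonic form stands at a barrier of 8.4 kcal/mol at ωB97M-V/def2-TZVP//B3LYP-D3(BJ)/def2-SVP in the gas phase, in free energy (harmonic, 1 M), above the reactant at its lowest located minimum. The low-mode treatment there comes to a barrier of 8.0 kcal/mol at ωB97M-V/def2-TZVP//B3LYP-D3(BJ)/def2-SVP in the gas phase, in free energy (low modes after Grimme, 1 M), above the reactant at its lowest located minimum.

Now the level, with the geometries held fixed. On the geometries optimised at B3LYP-D3(BJ)/def2-SVP, the saddle point's and those of the minima on both sides, the barrier in electronic energy above the reactant at its lowest located minimum in the gas phase comes to 3.0 kcal/mol at B3LYP-D3(BJ)/def2-SVP, 4.5 kcal/mol at B3LYP-D3(BJ)/def2-TZVP, 1.7 kcal/mol at PBE0-D3(BJ)/def2-SVP, 5.7 kcal/mol at ωB97X-D/6-311+G(d,p) and 6.2 kcal/mol at ωB97M-V/def2-TZVP. Keeping the functional, from B3LYP-D3(BJ)/def2-SVP to B3LYP-D3(BJ)/def2-TZVP//B3LYP-D3(BJ)/def2-SVP the barrier, counted from the reactant at its lowest located minimum, rises by 1.5 kcal/mol; both barriers are in electronic energy in the gas phase. Changing the functional and keeping the basis set, from B3LYP-D3(BJ)/def2-SVP to PBE0-D3(BJ)/def2-SVP//B3LYP-D3(BJ)/def2-SVP the barrier, counted from the reactant at its lowest located minimum, falls by 1.3 kcal/mol; both barriers are in electronic energy in the gas phase. With functional and basis set both changed, from B3LYP-D3(BJ)/def2-SVP to ωB97X-D/6-311+G(d,p)//B3LYP-D3(BJ)/def2-SVP the barrier, counted from the reactant at its lowest located minimum, rises by 2.7 kcal/mol; both barriers are in electronic energy in the gas phase.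

One part of the last question remains. At B3LYP-D3(BJ)/def2-SVP, in electronic energy, a conductor-like polarizable continuum model of acetonitrile in place of the gas phase moves the barrier, counted from the reactant at its lowest located minimum, by 0.6 kcal/mol: the two values count as about the same. At B3LYP-D3(BJ)/def2-SVP, in electronic energy, the SMD (solvation model based on density) continuum model of acetonitrile in place of the gas phase moves the barrier, counted from the reactant at its lowest located minimum, by 0.7 kcal/mol: the two values count as about the same. At B3LYP-D3(BJ)/def2-SVP, in electronic energy, a conductor-like polarizable continuum model of toluene in place of the gas phase moves the barrier, counted from the reactant at its lowest located minimum, by 0.4 kcal/mol: the two values count as about the same. At B3LYP-D3(BJ)/def2-SVP, in electronic energy, the SMD (solvation model based on density) continuum model of toluene in place of the gas phase moves the barrier, counted from the reactant at its lowest located minimum, by 0.5 kcal/mol: the two values count as about the same.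

The step ends at the aminoborane `C=C[C@H](C)CN(CC#N)B(F)F`. The step has a reaction energy of -25.6 kcal/mol at B3LYP-D3(BJ)/def2-SVP in the gas phase, in electronic energy, between the minima at the two ends of the path. The calculation also finds a reaction energy of -27.3 kcal/mol at ωB97M-V/def2-TZVP//B3LYP-D3(BJ)/def2-SVP in the gas phase, in electronic energy, between the minima at the two ends of the path.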